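What sits at the reacting atoms in `CC[N+:5](=[CH2:6])[O-:3].Clc1cccc([C:8]#[N:7])c1>>CC[N:5]1[CH2:6][N:7]=[C:8](c2cccc(Cl)c2)[O:3]1`, straight off the drawing. N5 carries an ethyl group, and it is joined to O3 by a single bond and to C6 by a double bond. C6 is a bare methylene end: two hydrogens and nothing else. O3 has no other substituent and holds the formal minus charge, while N5 holds the formal plus. On the other partner, `[N:7]#[C:8]c1cccc(Cl)c1`, C8 bears a benzene ring directly, and N7 is the terminal atom of the cyano group, with no substituent at all. The chlorine stands on that benzene ring, meta to the cyano group, so two ring bonds separate it from the ring carbon that holds C8. Nothing else is attached to that ring. The step drawn here, read from left to right, is a 1,3-dipolar cycloaddition of a nitrone to a nitrile.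

Now the account of the step, atom by atom. In `[CH2:6]=[N+:5]([O-:3])CC` the reacting unit is a row of three atoms, O3, N5 and C6, with N5 in the middle. In the other partner it is the pair C8 and N7. The two ends of the row each pick up one atom of the pair. C6 connects to N7: C6-N7 forms. O3 connects to C8: O3-C8 forms. So two bonds form, and every atom joined in the reactants stays joined in the product. C6-N5 drops to a single bond. N7-C8 drops to a double bond.

The product is `CC[N:5]1[CH2:6][N:7]=[C:8](c2cccc(Cl)c2)[O:3]1`, with a five-membered ring as drawn. Walking round it: N5, C6, N7, C8, O3, and back to N5. The ethyl group stays on N5, and the chlorinated benzene ring stays on C8. C6 is still a methylene, now lying between N5 and N7. N7 has C6 and C8 as its two neighbours and carries no group. O3 has N5 and C8 as its neighbours. The formal charges of the reactant are gone in the drawn product.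

At the saddle point, the reacting atoms form a ring of five atoms. How far have C6-N7 and O3-C8 come there, and where does this step stand in its class?

At B3LYP-D3(BJ)/def2-SVP in the gas phase: electronic energies, counted from the complex of the two partners; a bond's progress is the share made of its change in Wiberg bond order between the path's two ends. The barrier comes to 17.9 kcal/mol, the reaction energy to -18.6 kcal/mol. The saddle point has C6-N7 at 2.04 Å (bond order 0.40) and O3-C8 at 1.89 Å (bond order 0.43). There the two forming bonds have come 40% of their way on the mean; in its class, 57 steps computed alike, the median is 40% and eight of ten lie between 36% and 42%: this step lies inside that span. Halved at the median of their reaction energies, -16.6 kcal/mol, these steps show a median of 39% at the saddle points of the more downhill half and of 41% in the other half: in this class the bonds have come less far at the saddle points of the more downhill steps; this step is of the more downhill half. Beside two other classes computed alike, from the most downhill on, each with its median reaction energy and the median of how far the bonds have come at its saddle points: 143 steps of the kind a reduction of a carbonyl group by a borane (hydride from boron to carbon): -41.0 kcal/mol, 31%; this step's own class, 57 steps: -16.6 kcal/mol, 40%; 167 steps of the kind a [2+2] cycloreversion of a beta-lactone to a ketene and a carbonyl compound: +25.3 kcal/mol, 62%. Within 4 points of the median of this step's class: there lie eight of ten or more of its steps, and so much a next step of the class has to allow for; less far the more downhill that next step is.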